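Start with what is drawn. The azide `C=C[N:7]=[N+:3]=[N-:1]` carries a vinyl group on N7 and nothing on the terminal nitrogen, N1, with N3 sitting between them. The alkene `C/[CH:4]=[CH:6]/[N+](=O)[O-]` has a methyl group on C4 and a nitro group on C6, one group on each end of the double bond. Either end of the azide can reach either end of the alkene, and that is the fork. One way is drawn as `C=C[N:7]=[N+:3]=[N-:1].C/[CH:4]=[CH:6]/[N+](=O)[O-]>>C=C[N:7]1[N:3]=[N:1][C@H:6]([N+](=O)[O-])[C@H:4]1C`: N7-C4 forms and N1-C6 forms. The nitro-bearing carbon ends up on the terminal nitrogen, and the methyl-bearing carbon ends up on the nitrogen with the vinyl group. The other way is drawn as `C=C[N:7]=[N+:3]=[N-:1].C/[CH:4]=[CH:6]/[N+](=O)[O-]>>C=C[N:7]1[N:3]=[N:1][C@H:4](C)[C@H:6]1[N+](=O)[O-]`: N7-C6 forms and N1-C4 forms. Here the nitro-bearing carbon sits on the substituted nitrogen, right next to the vinyl group, and the methyl-bearing carbon sits on N1. Both products are five-membered rings made of N7, N3, N1, C4 and C6. In both, the double bond between C4 and C6 drops to a single bond, as does the double bond between N3 and N7. The two products differ only in where the methyl and nitro groups land on the ring.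

The forecaster reasoned from the structures that the nitro group would pull electrons out of the alkene. It expected the azide to feed electrons from its filled orbital into the empty orbital of the alkene. The forecaster mistakenly thought that the filled orbital would sit mainly on N1, though in an azide that orbital is larger on the substituted nitrogen, here N7. It thought that the empty orbital would sit mainly on C4. The forecaster reasoned that matching these ends would join N1 to C4 and N7 to C6. Having mistaken N7, the azide's more nucleophilic end, for the less nucleophilic one, the forecaster argued that the other pairing would put N7 on C4 and would be mismatched. The forecaster expected that the nitro-bearing carbon at substituted nitrogen path would have the lower barrier, and it guessed a gap between the two barriers.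

The setting, unless another is named: electronic energy, ωB97M-V/def2-TZVP//B3LYP-D3(BJ)/def2-SVP, the gas phase, with a barrier measured from the separated molecules. On the two barriers, the blind forecast that the nitro-bearing carbon at substituted nitrogen path would have the lower barrier does not hold: the barrier in electronic energy above the separated molecules at ωB97M-V/def2-TZVP//B3LYP-D3(BJ)/def2-SVP in the gas phase on the nitro-bearing carbon at substituted nitrogen path, 19.8 kcal/mol, is higher than that on the nitro-bearing carbon at terminal nitrogen path, 18.0 kcal/mol. The blind forecast of 3.0 kcal/mol for the gap by which the nitro-bearing carbon at substituted nitrogen path would lie below the other, both barriers taken in electronic energy above the separated molecules at ωB97M-V/def2-TZVP//B3LYP-D3(BJ)/def2-SVP in the gas phase, came out 4.8 kcal/mol too large.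

Now for the transition states themselves. Bond orders are Wiberg bond orders in the IAO basis and charges are IAO charges, at B3LYP-D3(BJ)/def2-SVP. Taking the new bonds of the path with N1 on the nitro-bearing carbon, N7-C4 has made 39% of its change in bond order at the transition state of the nitro-bearing carbon at terminal nitrogen path, and N1-C6 has made 32% of its change in bond order. Over on the rival path, N7-C6 has made 32% of its change in bond order at the transition state of the nitro-bearing carbon at substituted nitrogen path, and N1-C4 has made 42% of its change in bond order. As for where the saddle points sit along the way, the transition state is early in both paths.

That brings us to the choice between the two. The nitro-bearing carbon at terminal nitrogen path is favoured over the nitro-bearing carbon at substituted nitrogen path, of the paths computed. In figures, the barrier in electronic energy above the separated molecules at ωB97M-V/def2-TZVP//B3LYP-D3(BJ)/def2-SVP in the gas phase of the nitro-bearing carbon at terminal nitrogen path lies 1.8 kcal/mol below that of the nitro-bearing carbon at substituted nitrogen path.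

What sets the two saddle points apart? The azide ends can be dealt with quickly: the two paths are about the same in the charge on N7 and the charge on N1, all at the transition state. The alkene carbons are the place to look. One saddle point has a charge of -0.05 e on C4 at the transition state of the nitro-bearing carbon at terminal nitrogen path and a charge of -0.14 e on C6. Its rival has a charge of -0.08 e on C6 at the transition state of the nitro-bearing carbon at substituted nitrogen path and a charge of -0.10 e on C4.

Looking past the saddle points to the two ring products, the reaction energy in electronic energy between the separate, relaxed molecules of the two sides at ωB97M-V/def2-TZVP//B3LYP-D3(BJ)/def2-SVP in the gas phase on the nitro-bearing carbon at substituted nitrogen path, -33.0 kcal/mol, is lower than that on the nitro-bearing carbon at terminal nitrogen path, -29.7 kcal/mol. One more pair of barriers comes from the method used for the structures themselves: the barrier in electronic energy above the separated molecules at B3LYP-D3(BJ)/def2-SVP in the gas phase on the nitro-bearing carbon at terminal nitrogen path, 12.5 kcal/mol, is lower than that on the nitro-bearing carbon at substituted nitrogen path, 13.7 kcal/mol.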